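The step starts from two molecules and ends in one: `Clc1ccccc1[C:3]#[N+:9][S-:6].CC(C)(C)[C:5]#[CH:4]>>CC(C)(C)[c:5]1[c:3](-c2ccccc2Cl)[n:9][s:6][cH:4]1`. On the left, C3 carries a phenyl ring with a chlorine atom on the ring carbon next to the point of attachment. C3 is triply bonded to N9, which has a formal positive charge and is joined to S6, which has a formal negative charge. In the alkyne, C5 bears a tert-butyl group, C4 bears one hydrogen, and a triple bond joins these two carbons.

What has to change between the two sides? C3-C5 and S6-C4 are the two new bonds. The product is a five-membered ring of C3, N9, S6, C4 and C5, with the tert-butyl group on C5 and the chlorophenyl ring on C3. The step drawn here, read from left to right, is a 1,3-dipolar cycloaddition of a nitrile sulfide to an alkyne.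

Where does the energy of this step come from? The saddle point and the minima on both sides were optimised at B3LYP-D3(BJ)/def2-SVP, and each other level in this text is a single point on those geometries. How high is the barrier at the geometry's own level, what do the other levels give, and how far does each of them stand from that first value? The level is B3LYP-D3(BJ)/def2-SVP in the gas phase and the energies are given in electronic energy, unless something else is named; a barrier is counted from the separated molecules.

The calculation gives the step an 11.4 kcal/mol barrier in electronic energy above the separated molecules at B3LYP-D3(BJ)/def2-SVP in the gas phase.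

What do the four single points give for this saddle point? The first of them yields a 22.5 kcal/mol barrier in electronic energy above the separated molecules at B3LYP/6-31G(d)//B3LYP-D3(BJ)/def2-SVP in the gas phase. The second brings a 16.2 kcal/mol barrier in electronic energy above the separated molecules at M06-2X/6-31G(d)//B3LYP-D3(BJ)/def2-SVP in the gas phase. The third has a 16.2 kcal/mol barrier in electronic energy above the separated molecules at ωB97X-D/6-311+G(d,p)//B3LYP-D3(BJ)/def2-SVP in the gas phase. The fourth comes to a 15.0 kcal/mol barrier in electronic energy above the separated molecules at ωB97M-V/def2-TZVP//B3LYP-D3(BJ)/def2-SVP in the gas phase.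

What of the whole step, from the two reactants to the ring? The geometry's own level has a reaction energy of -75.1 kcal/mol in electronic energy between the separate, relaxed molecules of the two sides at B3LYP-D3(BJ)/def2-SVP in the gas phase. The first single point yields a reaction energy of -63.6 kcal/mol in electronic energy between the separate, relaxed molecules of the two sides at B3LYP/6-31G(d)//B3LYP-D3(BJ)/def2-SVP in the gas phase. The second brings a reaction energy of -78.4 kcal/mol in electronic energy between the separate, relaxed molecules of the two sides at M06-2X/6-31G(d)//B3LYP-D3(BJ)/def2-SVP in the gas phase. The third has a reaction energy of -79.6 kcal/mol in electronic energy between the separate, relaxed molecules of the two sides at ωB97X-D/6-311+G(d,p)//B3LYP-D3(BJ)/def2-SVP in the gas phase. The fourth comes to a reaction energy of -83.0 kcal/mol in electronic energy between the separate, relaxed molecules of the two sides at ωB97M-V/def2-TZVP//B3LYP-D3(BJ)/def2-SVP in the gas phase.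

How far does each single point stand from the barrier at the geometry's own level? Taking the levels in the same order, in electronic energy in the gas phase, the change from B3LYP-D3(BJ)/def2-SVP to B3LYP/6-31G(d)//B3LYP-D3(BJ)/def2-SVP raises the barrier, counted from the separated molecules, by 11.1 kcal/mol. For the second single point, in electronic energy in the gas phase, the change from B3LYP-D3(BJ)/def2-SVP to M06-2X/6-31G(d)//B3LYP-D3(BJ)/def2-SVP raises the barrier, counted from the separated molecules, by 4.8 kcal/mol. For the third, in electronic energy in the gas phase, the change from B3LYP-D3(BJ)/def2-SVP to ωB97X-D/6-311+G(d,p)//B3LYP-D3(BJ)/def2-SVP raises the barrier, counted from the separated molecules, by 4.8 kcal/mol. For the fourth, in electronic energy in the gas phase, the change from B3LYP-D3(BJ)/def2-SVP to ωB97M-V/def2-TZVP//B3LYP-D3(BJ)/def2-SVP raises the barrier, counted from the separated molecules, by 3.6 kcal/mol.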